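`C[C@:3]12C[C@H](C3CCC3)[C@H:9]([CH:6]=[N:7]1)[N:1]=[N:2]2`

Two bonds have to break: C3-N2 and N1-C9. No bond forms between atoms that are still apart. The other four changes are changes of order. C3-N7 rises to a double bond. C9-C6 rises to a double bond. C6-N7 drops to a single bond. N2-N1 rises to a triple bond. That is my ledger, and I hold to it.

Now the reactant, written out with its labels: `C[C@:3]12C[C@H](C3CCC3)[C@H:9]([CH:6]=[N:7]1)[N:1]=[N:2]2`. I read it as a cage. C3 and C9 are the bridgeheads, and three bridges of two atoms each join them. One bridge is N1 and N2. One is C6 and N7. The third is a methylene group and a carbon that bears the cyclobutyl group. C3 also carries the methyl group.

I cut out the bridge of N1 and N2. One ring of six atoms stays behind, `C[C:3]1=[N:7][CH:6]=[CH:9][C@@H](C2CCC2)C1`, and the two nitrogens leave as `N#N`. In that ring, the double bonds lie between C3 and N7 and between C6 and C9.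

I can read all of that from the drawing. The open questions need the calculation. How high is the climb? Where on the path does the transition state lie? Do C3-N2 and N1-C9 change together, or one after the other? I leave those open and walk the path from the reactant end.

I need two conventions for the walk. By bond order is meant the Wiberg bond order in the IAO basis. Energies are given in electronic energy at B3LYP-D3(BJ)/def2-SVP in the gas phase, unless something else is named, and a barrier is counted from the minimum at the reactant end of the path.

I begin close to the reactant end. I stand at C3 and C9 and look at the two bonds that hold the nitrogen bridge in the cage. 4% into the stretch of the path in which the bonds change, the electronic energy at B3LYP-D3(BJ)/def2-SVP in the gas phase stands at 2.2 kcal/mol above the minimum at the reactant end of the path; C3-N2 is 1.61 Å long (bond order 0.83), N1-C9 is 1.60 Å long (0.85).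

Next I go to the top of the climb. How high is it? The saddle point stands at a barrier of 7.2 kcal/mol in electronic energy above the minimum at the reactant end of the path at B3LYP-D3(BJ)/def2-SVP in the gas phase. Beside it I set a barrier of 10.7 kcal/mol in electronic energy above the minimum at the reactant end of the path at ωB97M-V/def2-TZVP//B3LYP-D3(BJ)/def2-SVP in the gas phase.

I mark the top on my line. The transition state comes at 26% of the stretch of the path in which the bonds change, and judged by how far the bond changes have come, the transition state is early.

Now I compare the two breaking bonds at that top. Has one of them moved ahead of the other? N1-C9 and C3-N2 are about equally far along at the transition state.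

That covers one place on the path, so I look at the whole stretch. Where does each bond reach its midpoint? C3-N2 is half changed at 34% of the stretch of the path in which the bonds change, and N1-C9 is half changed at 34% of that stretch. How do the two relate over the full walk? Along the path C3-N2 and N1-C9 change together. How many stages are there? Along the path the bonds change in one stage.

One stop remains, on the product side of the top. I return to the same two bonds and read their lengths and orders once more. 73% into the stretch of the path in which the bonds change, the electronic energy at B3LYP-D3(BJ)/def2-SVP in the gas phase stands at 12.1 kcal/mol below the minimum at the reactant end of the path; C3-N2 is 2.27 Å long (bond order 0.11), N1-C9 is 2.29 Å long (0.12).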